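`C[C@@:1]1(c2ccccc2F)[CH:7]=[CH:8][CH2:3][S:2]1(=O)=O`

On C1 sit a methyl group and a phenyl ring with a fluorine ortho to the point of attachment; next to C1 stands the sulfur S2 with its two oxygens, and on the other side of S2 lies C3, a plain methylene. The reaction as drawn is `C[C@@:1]1(c2ccccc2F)[CH:7]=[CH:8][CH2:3][S:2]1(=O)=O>>C/[C:1](c1ccccc1F)=[CH:7]/[CH:8]=[CH2:3].O=[S:2]=O`.

As drawn, from left to right, this step is a cheletropic loss of sulfur dioxide from a 3-sulfolene to a diene.

The starting material `C[C@@:1]1(c2ccccc2F)[CH:7]=[CH:8][CH2:3][S:2]1(=O)=O` is a five-membered ring made of C1, C7, C8, C3 and S2, with one carbon-carbon double bond, between C7 and C8. Each of those two alkene carbons carries one hydrogen. C1 has four different neighbours, the methyl group, the aryl ring, S2 and C7, so it is a stereocentre as drawn and bears no hydrogen. The two carbons on sulfur are thus quite unlike each other: C1 is fully substituted, while C3 bears two hydrogens.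

The step takes the sulfur out of the ring. C1-S2 breaks and C3-S2 breaks, and S2 leaves with both its oxygens as sulfur dioxide, `O=S=O`. In the carbon chain, C1-C7 rises to a double bond, C8-C3 rises to a double bond, and C7-C8 drops to a single bond. No hydrogen changes its carbon, and the four carbons stay linked in the same sequence. The product `[CH2:3]=[CH:8]/[CH:7]=[C:1](/C)c1ccccc1F` is an open-chain diene: C1 now bears the methyl group and the aryl ring on a double bond and is no longer a stereocentre, and C3 is a terminal methylene.

Both barriers are electronic energies in the gas phase, counted from the reactant at its lowest located minimum, on geometries from B3LYP-D3(BJ)/def2-SVP.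

At B3LYP-D3(BJ)/def2-SVP this step's barrier is 17.4 kcal/mol, at B3LYP-D3(BJ)/def2-TZVP 20.7 kcal/mol: a move by +3.3 kcal/mol.

Of its class 477 steps are computed alike: for them that move has a median of +5.2 kcal/mol, and eight of ten lie between +3.7 kcal/mol and +6.3 kcal/mol: this step lies under the lower end of that span.

For a next step of this class computed alike: add the class's median to the barrier at B3LYP-D3(BJ)/def2-SVP and allow for 1.5 kcal/mol: so near the sum came to the barrier at B3LYP-D3(BJ)/def2-TZVP in eight of ten or more of these steps.

For this step the sum is 22.6 kcal/mol and the barrier at B3LYP-D3(BJ)/def2-TZVP 20.7 kcal/mol: 1.9 kcal/mol apart, outside the allowance. This step's barrier is better taken from ωB97M-V/def2-TZVP, which on the same geometries gives 31.3 kcal/mol.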